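Start with the two structures as drawn. The furan `CO[c:5]1[cH:4][cH:6][cH:1]o1` carries a methoxy group on C5, next to the ring oxygen, while C1, C6 and C4 each bear a hydrogen. The alkene `CO/[CH:8]=[CH:3]/C#N` has a methoxy group on C8 and a cyano group on C3. In the product `CO[C@@H:8]1[C@@H:1]2[CH:6]=[CH:4][C@@:5](OC)(O2)[C@H:3]1C#N` the bonds C5-C3 and C1-C8 are new bonds, and the ring oxygen bridges C5 and C1. C4-C6 rises to a double bond. C3-C8, C4-C5 and C1-C6 drop to single bonds. The reacting atoms form a ring of six atoms at the exo transition state.

The forecaster reasoned that the methoxy group on the furan would push electron density toward C1. It reasoned that the cyano group would make C8 the electrophilic end, and that the methoxy group on C8 would blunt this. The alkene was therefore expected to be a sluggish partner. For the reaction energy, the forecaster argued that the furan would give up its ring stabilisation, and that the alkene would give up its own conjugation.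

Before any energy, the convention: what follows is electronic energy at ωB97M-V/def2-TZVP on geometries from B3LYP-D3(BJ)/def2-SVP in the gas phase wherever nothing else is named, with each barrier counted from the separated molecules. For the climb to the saddle point the calculation finds a 22.3 kcal/mol barrier in electronic energy above the separated molecules at ωB97M-V/def2-TZVP//B3LYP-D3(BJ)/def2-SVP in the gas phase. On the height of this climb, the blind forecast of 21.0 kcal/mol for the barrier in electronic energy above the separated molecules at ωB97M-V/def2-TZVP//B3LYP-D3(BJ)/def2-SVP in the gas phase lies 1.3 kcal/mol under the calculated value and counts as a hit. The product side comes out with a reaction energy of -11.1 kcal/mol in electronic energy between the separate, relaxed molecules of the two sides at ωB97M-V/def2-TZVP//B3LYP-D3(BJ)/def2-SVP in the gas phase. The blind forecast of -11.0 kcal/mol for the reaction energy in electronic energy between the separate, relaxed molecules of the two sides at ωB97M-V/def2-TZVP//B3LYP-D3(BJ)/def2-SVP in the gas phase lies 0.1 kcal/mol over the calculated value and counts as a hit.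

Now the same saddle point in other kinds of energy. With vibrations included, going from electronic energy to electronic energy with zero-point energy at B3LYP-D3(BJ)/def2-SVP in the gas phase moves the barrier, counted from the separated molecules, by 0.8 kcal/mol, which counts as about the same. Likewise, going from electronic energy to enthalpy at B3LYP-D3(BJ)/def2-SVP in the gas phase moves the barrier, counted from the separated molecules, by 0.2 kcal/mol, which counts as about the same. Free energy is another matter: the computed value is a 36.9 kcal/mol barrier in free energy (low modes after Grimme, 1 atm) above the separated molecules at ωB97M-V/def2-TZVP//B3LYP-D3(BJ)/def2-SVP in the gas phase. The standard state of a free energy fixes the concentration or pressure at which every species is counted. At the other standard state one gets a 35.0 kcal/mol barrier in free energy (low modes after Grimme, 1 M) above the separated molecules at ωB97M-V/def2-TZVP//B3LYP-D3(BJ)/def2-SVP in the gas phase.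

The starting point of the count is the remaining choice. The two partners form a complex on the way, and from there the optimised structures give a 27.7 kcal/mol barrier in electronic energy above the complex of the two partners at ωB97M-V/def2-TZVP//B3LYP-D3(BJ)/def2-SVP in the gas phase.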